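A benzene ring and a pyridone ring share one edge in the fused core of `c1(c2c([c:5]([NH:3][C:6](=[O:4])[C:2](=[O:8])[OH:7])cc1)c(cc(C(=O)O)[nH]2)=O)OC`. The pyridone ring carries a ketone oxygen, a carboxylic acid on the carbon beside its ring nitrogen, and a hydrogen on that nitrogen. The benzene ring carries a methoxy group on the carbon next to the fusion atom that holds the ring nitrogen. At C5 it carries N3, and the fusion atom beside C5 holds the ketone carbon, which places the ketone on the same flank as N3. N3 holds H3 and the carbonyl carbon C6, while C6 holds O4 and C2, the carbon of another carboxylic acid with hydroxyl oxygen O7 and carbonyl oxygen O8. What happens here is a rotation around the carbon-nitrogen bond in an N-aryl amide. On the nitrogen end of C6-N3 stand C5 and H3, and on the carbon end stand O4 and C2. Both energies and geometries come from a neural network potential named OrbMol v2. The drawing leaves several questions open. Which group on N3 lies beside O4 at each end of the turn? Does C6-N3 keep its length through the top? Do the three bonds at N3 stay in one plane? Does H3 stay near O7? Do the aryl ring and the acid group turn along with the amide? What does the passage cost in energy, and does the finish lie above the start? The three points answer in turn. The side of O4 is held by C5 at the outset and by H3 at the finish. At the outset the torsion angle O4-C6-N3-H3 is about 180°, at the top 67°, at the finish about 20°. The torsion O4-C6-N3-C5 reads -68° at the top, against about 0° at the outset and about 180° at the finish. At the top both groups on N3 lean toward O4, one on each face of the carbonyl plane. C6-N3 comes to 1.42 Å at the top, against 1.35 Å at the outset and 1.36 Å at the finish. At the outset the sum of the three bond angles at N3 is 360°, at the top about 345°, at the finish 357°. OrbMol v2 imitates ωB97M-V in def2-TZVPD. The distance H3···O7 stands at 3.7 Å at the top, against 2.2 Å at the outset and 3.9 Å at the finish. A turn about C5-N3 comes with the motion, and a turn about C6-C2 comes with the motion. The tilt about C6-C2, counted from flat, reads about 75° at the top, against about 15° at the outset and about 75° at the finish. At the outset C6-C2 is 1.54 Å, at the top 1.53 Å, at the finish 1.53 Å. Gas-phase electronic energy is meant, counted from the first minimum. The path to the top crosses a 19.4 kcal/mol barrier. The path began from one initial conformer. The step ends 6.5 kcal/mol above its start, and that end point faces a return barrier of 12.9 kcal/mol. Only one of the two paths over the top was calculated.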